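Put yourself in the forecaster's chair. The forecaster had the structures in front of it, the bonds that change, the level and the medium. And what was missing? Every number of the calculation: no energy, no length, no bond order. What it saw, you can see on the board now: `CC/[CH:7]=[N+:2](\C)[CH2-:4].CO[C:5](C)=[CH2:1]>>CC[C@H:7]1[N:2](C)[CH2:4][C@:5](C)(OC)[CH2:1]1`.

The step drawn here, read from left to right, is a 1,3-dipolar cycloaddition of an azomethine ylide to an alkene.

Partner A is `[CH2-:4]/[N+:2](C)=[CH:7]/CC`, which bears N2, C4 and C7, and partner B is `[CH2:1]=[C:5](C)OC`, which bears C1 and C5.

Read the drawing atom by atom. C7 carries an ethyl group, N2 carries a methyl group, and C4 is a bare methylene end. In partner B, C5 carries a methyl and a methoxy group, and C1 is a bare methylene end. Two bonds form, C7-C1 and C4-C5, and a five-membered ring closes through N2. C7-N2 drops to a single bond, and so does C1-C5.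

First question: how high is the barrier? The forecaster reasoned that partner A carried no stabilising group and should be strongly electron-rich. It thought that such a partner would react through its own highest occupied orbital. It reasoned that the methoxy group on C5 would push density onto C1 and make partner B electron-rich too. The forecaster concluded that two electron-rich partners should match poorly and that this poor match should raise the barrier. The forecaster expected the free energy to carry the cost of organising two molecules as well.

Second question: what should the two new bonds look like at the saddle point? The forecaster reasoned that C1 was the bare terminal methylene with the largest donor coefficient. It argued that C5 would bear positive character if the alkene were attacked at C1. The forecaster expected C7-C1 to be the shorter of the two bonds even with the ethyl group on C7. It expected C4-C5 to stay long at the oxygen-substituted C5.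

And the look of the transition state? The forecaster pictured one bond fairly developed and the other still long. It concluded that the transition state should be early.

Now you turn to the calculation. For everything that comes next, energies are given in free energy (low modes after Grimme, 1 M) at ωB97M-V/def2-TZVP//B3LYP-D3(BJ)/def2-SVP in the gas phase and a barrier is counted from the complex of the two partners, unless something else is named. The path has a single stage.

So how high is the climb? One set of structures, the saddle point and the minima on both sides as optimised at B3LYP-D3(BJ)/def2-SVP, gives a barrier in free energy (low modes after Grimme, 1 M) above the complex of the two partners in the gas phase of 10.3 kcal/mol at B3LYP-D3(BJ)/def2-SVP, 12.9 kcal/mol at B3LYP/6-31G(d), 9.6 kcal/mol at M06-2X/6-31G(d), 10.4 kcal/mol at PBE0-D3(BJ)/def2-TZVP and 12.0 kcal/mol at ωB97M-V/def2-TZVP. The blind forecast of 20.0 kcal/mol for the barrier in free energy (low modes after Grimme, 1 M) above the complex of the two partners at ωB97M-V/def2-TZVP//B3LYP-D3(BJ)/def2-SVP in the gas phase lies 8.0 kcal/mol over the calculated value.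

What does the saddle point cost each molecule? Start with the price of reshaping them: the electronic distortion energy of partner A at B3LYP-D3(BJ)/def2-SVP in the gas phase, 6.6 kcal/mol, and that of partner B, 7.0 kcal/mol, are about the same. Against this price the calculation sets an electronic interaction energy of -12.9 kcal/mol between the two distorted partners at the transition state at B3LYP-D3(BJ)/def2-SVP in the gas phase. The path as a whole carries a -54.2 kcal/mol reaction energy in free energy (low modes after Grimme, 1 M) between the minima at the two ends of the path at ωB97M-V/def2-TZVP//B3LYP-D3(BJ)/def2-SVP in the gas phase.

Now you can look at the geometry. At the saddle point the calculation finds C7-C1 measuring 2.45 Å at the transition state. The forecast of 2.20 Å for C7-C1 is 0.25 Å shorter than the calculated value. The other new bond comes next, and the optimised structure has C4-C5 measuring 2.43 Å. The forecast of 2.55 Å for C4-C5 is 0.12 Å longer than the calculated value and counts as a hit. Where do these two bonds arrive? The product end has C7-C1 measuring 1.54 Å at the product end of the path and C4-C5 measuring 1.57 Å.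

How far have the bonds come at the saddle point? For this question, by bond order is meant the Wiberg bond order in the IAO basis, by charge the IAO charge, at B3LYP-D3(BJ)/def2-SVP. For the new bonds you read C7-C1 with a bond order of 0.26 at the transition state and C4-C5 with a bond order of 0.25. Inside the two partners the structure has C7-N2 with a bond order of 1.32, C1-C5 with a bond order of 1.57 and C4-N2 with a bond order of 1.28. Charge moves as well: partner A has given up 0.11 e of charge at the transition state, and partner B has taken up 0.11 e of charge at the transition state. Now set the two new bonds side by side. At the transition state, C4-C5 and C7-C1 are about equally far along. They are more alike than the forecaster pictured, and its guess of a clearly shorter C7-C1 does not hold. On average the two forming bonds stand at 26% of their change in bond order at the transition state. The blind forecast that the transition state would be early holds: this is an early transition state.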